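`Cl[C:3]1=[CH:7][CH:6]=[CH:5]C1.CC(=O)OC[CH:2]=[O:9]`

Chlorine stands on C3, one end of the ring diene that runs from C3 through C7 and C6 to C5, and a ring methylene links C3 with C5. The other partner is an aldehyde: C2 carries the acetoxymethyl group and is double-bonded to O9. The step as drawn: `Cl[C:3]1=[CH:7][CH:6]=[CH:5]C1.CC(=O)OC[CH:2]=[O:9]>>CC(=O)OC[C@H:2]1[C@H:5]2C[C@:3](Cl)([CH:7]=[CH:6]2)[O:9]1`. As drawn, from left to right, this step is a hetero-Diels-Alder reaction of a diene with a heterodienophile.

Reading the drawing, C5-C2 and C3-O9 are the new bonds. C2-O9, C3-C7 and C5-C6 drop to single bonds, C6-C7 rises to a double bond, and C3 ends up carrying both chlorine and the ring oxygen. The transition state here is exo, and its reacting atoms form a ring of six atoms.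

How high should the climb be? The forecaster reasoned that the carbonyl would be a weaker partner than an alkene, with its strong pi bond. The barrier should then sit above that of an ordinary carbon-only case. The forecaster thought that the locked diene would help, and that the chlorine on C3 would pair that end with the carbonyl oxygen. From these opposing pulls the forecaster inferred a figure for the electronic barrier. For the overall energy, the forecaster reasoned that two new single bonds in place of two pi bonds would pay, and that chlorine and oxygen on one carbon would add some stabilisation. It expected the bicyclic skeleton and the carbonyl pi bond given up to take back part of that gain.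

Energies are given in electronic energy at ωB97M-V/def2-TZVP//B3LYP-D3(BJ)/def2-SVP in the gas phase and a barrier is counted from the separated molecules, unless something else is named. The calculation gives the saddle point a 19.3 kcal/mol barrier in electronic energy above the separated molecules at ωB97M-V/def2-TZVP//B3LYP-D3(BJ)/def2-SVP in the gas phase. The blind forecast of 21.0 kcal/mol for the barrier in electronic energy above the separated molecules at ωB97M-V/def2-TZVP//B3LYP-D3(BJ)/def2-SVP in the gas phase was 1.7 kcal/mol too high, which counts as a hit.

Now through the kinds of energy, starting from that bare figure. The first correction gives a 21.4 kcal/mol barrier in electronic energy with zero-point energy above the separated molecules at ωB97M-V/def2-TZVP//B3LYP-D3(BJ)/def2-SVP in the gas phase. Next comes a 20.7 kcal/mol barrier in enthalpy above the separated molecules at ωB97M-V/def2-TZVP//B3LYP-D3(BJ)/def2-SVP in the gas phase. Going on to free energy gives a 34.2 kcal/mol barrier in free energy (harmonic, 1 atm) above the separated molecules at ωB97M-V/def2-TZVP//B3LYP-D3(BJ)/def2-SVP in the gas phase.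

Grimme's treatment of low modes gives each vibration an entropy between that of a harmonic oscillator and that of a free rotor, closer to the rotor the softer the vibration, and it leaves zero-point energy and enthalpy harmonic. With that treatment the climb comes out as a 35.3 kcal/mol barrier in free energy (low modes after Grimme, 1 atm) above the separated molecules at ωB97M-V/def2-TZVP//B3LYP-D3(BJ)/def2-SVP in the gas phase.

The standard state is the last switch. The harmonic treatment then gives a 32.3 kcal/mol barrier in free energy (harmonic, 1 M) above the separated molecules at ωB97M-V/def2-TZVP//B3LYP-D3(BJ)/def2-SVP in the gas phase. Grimme's treatment gives a 33.4 kcal/mol barrier in free energy (low modes after Grimme, 1 M) above the separated molecules at ωB97M-V/def2-TZVP//B3LYP-D3(BJ)/def2-SVP in the gas phase.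

Where does the count start? So far it has started from the separated partners. The other zero gives a 23.3 kcal/mol barrier in electronic energy above the complex of the two partners at ωB97M-V/def2-TZVP//B3LYP-D3(BJ)/def2-SVP in the gas phase. Counted from the complex of the two partners the barrier in electronic energy at B3LYP-D3(BJ)/def2-SVP in the gas phase is 6.4 kcal/mol higher than counted from the separated molecules. One caution: in a basis of this size each partner borrows the other's basis functions once the two are close, which lowers the complex and the transition state by a few kcal/mol against the separated molecules (basis-set superposition).

Now where the step leads. The path has a -10.3 kcal/mol reaction energy in electronic energy between the minima at the two ends of the path at ωB97M-V/def2-TZVP//B3LYP-D3(BJ)/def2-SVP in the gas phase. The geometry level shows a -4.9 kcal/mol reaction energy in electronic energy between the minima at the two ends of the path at B3LYP-D3(BJ)/def2-SVP in the gas phase. The step has a -14.3 kcal/mol reaction energy in electronic energy between the separate, relaxed molecules of the two sides at ωB97M-V/def2-TZVP//B3LYP-D3(BJ)/def2-SVP in the gas phase. The blind forecast of -14.0 kcal/mol for the reaction energy in electronic energy between the separate, relaxed molecules of the two sides at ωB97M-V/def2-TZVP//B3LYP-D3(BJ)/def2-SVP in the gas phase was 0.3 kcal/mol too high, which counts as a hit.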